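Which groups sit on the reacting atoms? Here is the step: `C[C:7](C)=[N+:9]=[N-:2].C[C:3](C)=[CH:6]OC(F)(F)F>>C[C:7]1(C)[N:9]=[N:2][C:3](C)(C)[CH:6]1OC(F)(F)F`. C7 carries two methyl groups and is bonded to N9, the middle atom of the diazo unit, with N2 at its end. C3 also carries two methyl groups. Its double-bond partner C6 holds one hydrogen and an oxygen that bears a trifluoromethyl group. What has to change? The new bonds C7-C6 and N2-C3 form, and C6-C3 and C7-N9 each drop to a single bond. The product has a ring of five atoms: C7, N9, N2, C3 and C6.

The step drawn here, read from left to right, is a 1,3-dipolar cycloaddition of a diazo compound to an alkene.

What would you predict from the structures alone? The forecaster reasoned that the methyl pairs on C7 and C3 would push the barrier up. It thought the trifluoromethyl group should pull electron density back from the oxygen. The forecaster judged that a moderate match in polarity would keep the barrier from being very high. For the whole step, the forecaster reasoned that trading two pi bonds for two sigma bonds should be strongly downhill. It expected the lost conjugation of the diazo unit and the methyl pairs in the new ring to take part of that back.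

Now, how high is the climb? What follows is electronic energy at ωB97M-V/def2-TZVP on geometries from B3LYP-D3(BJ)/def2-SVP in the gas phase, with each barrier counted from the separated molecules, wherever nothing else is named. The calculation arrives at a barrier that comes to 13.3 kcal/mol above the separated molecules, in electronic energy at ωB97M-V/def2-TZVP//B3LYP-D3(BJ)/def2-SVP in the gas phase. The blind forecast of 16.0 kcal/mol for the barrier in electronic energy above the separated molecules at ωB97M-V/def2-TZVP//B3LYP-D3(BJ)/def2-SVP in the gas phase lies 2.7 kcal/mol over the calculated value.

Keep the saddle point and change the kind of energy, and you see the number move. Zero-point energy is the vibrational energy that a molecule keeps even in its lowest vibrational state. With that term included, you have a barrier that comes to 14.4 kcal/mol above the separated molecules, in electronic energy with zero-point energy at ωB97M-V/def2-TZVP//B3LYP-D3(BJ)/def2-SVP in the gas phase. Enthalpy brings a barrier that comes to 13.7 kcal/mol above the separated molecules, in enthalpy at ωB97M-V/def2-TZVP//B3LYP-D3(BJ)/def2-SVP in the gas phase. Free energy in its plain harmonic form brings a barrier that comes to 27.9 kcal/mol above the separated molecules, in free energy (harmonic, 1 atm) at ωB97M-V/def2-TZVP//B3LYP-D3(BJ)/def2-SVP in the gas phase. What about the low modes? The treatment after Grimme gives a barrier that comes to 28.4 kcal/mol above the separated molecules, in free energy (low modes after Grimme, 1 atm) at ωB97M-V/def2-TZVP//B3LYP-D3(BJ)/def2-SVP in the gas phase. Now change the standard state. The harmonic route then gives a barrier that comes to 26.0 kcal/mol above the separated molecules, in free energy (harmonic, 1 M) at ωB97M-V/def2-TZVP//B3LYP-D3(BJ)/def2-SVP in the gas phase, and the Grimme route gives a barrier that comes to 26.5 kcal/mol above the separated molecules, in free energy (low modes after Grimme, 1 M) at ωB97M-V/def2-TZVP//B3LYP-D3(BJ)/def2-SVP in the gas phase.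

Where do you start counting? From the complex, the climb comes out as a barrier that comes to 18.9 kcal/mol above the complex of the two partners, in electronic energy at ωB97M-V/def2-TZVP//B3LYP-D3(BJ)/def2-SVP in the gas phase. In free energy, the same complex carries a barrier that comes to 21.2 kcal/mol above the complex of the two partners, in free energy (low modes after Grimme, 1 M) at ωB97M-V/def2-TZVP//B3LYP-D3(BJ)/def2-SVP in the gas phase. How far apart do the two zeros lie? Counted from the complex of the two partners the barrier in electronic energy at B3LYP-D3(BJ)/def2-SVP in the gas phase is 8.2 kcal/mol higher than counted from the separated molecules. One caution: in a basis of this size each partner borrows the other's basis functions once the two are close, which lowers the complex and the transition state by a few kcal/mol against the separated molecules (basis-set superposition).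

Where does the step lead you? The step has a reaction energy of -43.2 kcal/mol between the separate, relaxed molecules of the two sides, in electronic energy at ωB97M-V/def2-TZVP//B3LYP-D3(BJ)/def2-SVP in the gas phase. The blind forecast of -33.0 kcal/mol for the reaction energy in electronic energy between the separate, relaxed molecules of the two sides at ωB97M-V/def2-TZVP//B3LYP-D3(BJ)/def2-SVP in the gas phase lies 10.2 kcal/mol over the calculated value. You also get a reaction energy of -37.6 kcal/mol between the minima at the two ends of the path, in electronic energy at ωB97M-V/def2-TZVP//B3LYP-D3(BJ)/def2-SVP in the gas phase. Then comes a reaction energy of -27.4 kcal/mol between the minima at the two ends of the path, in electronic energy at B3LYP-D3(BJ)/def2-SVP in the gas phase.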